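What sits on the reacting atoms can be read from the drawing: `C[C:3](=[CH2:4])[CH-:9][N+:2](C(F)(F)F)=[CH2:6]>>C[C:3]1=[CH:9][N:2](C(F)(F)F)[CH2:6][CH2:4]1`. The two ends that have to meet are methylene ends, C4 and C6. C4 is double-bonded to C3, which carries a methyl group. C6 is double-bonded to N2, which carries the trifluoromethyl group and the formal positive charge. Between C3 and N2 stands C9, which bears one hydrogen and the formal negative charge. On the right, C6-C4 is the new bond, and it closes a ring of five atoms: N2, C6, C4, C3 and C9. C3-C4 drops to a single bond, N2-C6 drops to a single bond, and C9-C3 rises to a double bond. The step drawn here, read from left to right, is a 1,5-electrocyclisation of a C-vinyl azomethine ylide.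

The saddle point and the minima on both sides were optimised at B3LYP-D3(BJ)/def2-SVP in the gas phase, and every other level here is a single point on those structures. What has to be known? How high is the barrier to joining C4 and C6, what is the energy of the whole closure, and how far does each number shift from level to level? Energies are given in electronic energy at B3LYP-D3(BJ)/def2-SVP in the gas phase, unless something else is named, and a barrier is counted from the reactant at its lowest located minimum. The calculation gives a barrier of 5.8 kcal/mol at B3LYP-D3(BJ)/def2-SVP in the gas phase, in electronic energy, above the reactant at its lowest located minimum. The ring closure comes with a -52.9 kcal/mol reaction energy at B3LYP-D3(BJ)/def2-SVP in the gas phase, in electronic energy, between the reactant and the product, each at its lowest located minimum.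

What does a single point give when the functional keeps its name and the basis set changes? This one yields a barrier of 5.6 kcal/mol at B3LYP/6-31G(d)//B3LYP-D3(BJ)/def2-SVP in the gas phase, in electronic energy, above the reactant at its lowest located minimum. For the closure it returns a -55.1 kcal/mol reaction energy at B3LYP/6-31G(d)//B3LYP-D3(BJ)/def2-SVP in the gas phase, in electronic energy, between the reactant and the product, each at its lowest located minimum. Set against B3LYP-D3(BJ)/def2-SVP, B3LYP/6-31G(d)//B3LYP-D3(BJ)/def2-SVP moves the barrier, counted from the reactant at its lowest located minimum, by 0.2 kcal/mol, which counts as about the same, both in electronic energy in the gas phase.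

Now a different functional and a different basis set at once: what then? That single point brings a barrier of 5.6 kcal/mol at M06-2X/6-311+G(d,p)//B3LYP-D3(BJ)/def2-SVP in the gas phase, in electronic energy, above the reactant at its lowest located minimum. The closure stands at a -58.7 kcal/mol reaction energy at M06-2X/6-311+G(d,p)//B3LYP-D3(BJ)/def2-SVP in the gas phase, in electronic energy, between the reactant and the product, each at its lowest located minimum. Set against B3LYP-D3(BJ)/def2-SVP, M06-2X/6-311+G(d,p)//B3LYP-D3(BJ)/def2-SVP moves the barrier, counted from the reactant at its lowest located minimum, by 0.2 kcal/mol, which counts as about the same, both in electronic energy in the gas phase.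

One level remains, and it shares its basis set with the geometry's own: what does it say? Its single point brings a barrier of 5.1 kcal/mol at PBE0-D3(BJ)/def2-SVP//B3LYP-D3(BJ)/def2-SVP in the gas phase, in electronic energy, above the reactant at its lowest located minimum. The closure stands at a -59.0 kcal/mol reaction energy at PBE0-D3(BJ)/def2-SVP//B3LYP-D3(BJ)/def2-SVP in the gas phase, in electronic energy, between the reactant and the product, each at its lowest located minimum. Set against B3LYP-D3(BJ)/def2-SVP, PBE0-D3(BJ)/def2-SVP//B3LYP-D3(BJ)/def2-SVP moves the barrier, counted from the reactant at its lowest located minimum, by 0.7 kcal/mol, which counts as about the same, both in electronic energy in the gas phase.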